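Question: how high is the barrier of the step below, and what happens to that number when the kind of energy or the level of theory is exchanged?

The structures as drawn come first: `Cl[C:9]([CH:6]=[CH2:4])=[CH2:5].N#C[C:3]#[CH:1]>>N#C[C:3]1=[CH:1][CH2:5][C:9](Cl)=[CH:6][CH2:4]1`. In the left-hand molecule, chlorine sits on C9, which is bonded to the methylene end C5 and to C6. C6 carries a hydrogen and is bonded to the other methylene end, C4. In the alkyne, the cyano group sits on C3 and a hydrogen on C1.

Two bonds form, C4-C3 and C5-C1. C4-C6 and C9-C5 each drop to a single bond, C6-C9 rises to a double bond, and C3-C1 drops to a double bond. The product `N#C[C:3]1=[CH:1][CH2:5][C:9](Cl)=[CH:6][CH2:4]1` is a six-membered ring with chlorine on C9 and the cyano group on C3. The step drawn here, read from left to right, is a Diels-Alder reaction with an alkyne as the dienophile. At the transition state, the reacting atoms form a ring of six atoms.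

How high does that saddle point stand, and how far does the figure travel from one kind of energy to the next? How far does it travel from one level to another?

Here the level is ωB97M-V/def2-TZVP//B3LYP-D3(BJ)/def2-SVP in the gas phase, energies are told in electronic energy and a barrier is measured from the separated molecules, save where something else is named. On that footing the step has a 20.0 kcal/mol barrier in electronic energy above the separated molecules at ωB97M-V/def2-TZVP//B3LYP-D3(BJ)/def2-SVP in the gas phase.

Start with the kind of energy. Zero-point energy is the vibrational energy that a molecule keeps even in its lowest vibrational state. Including this term, the calculation arrives at a 20.9 kcal/mol barrier in electronic energy with zero-point energy above the separated molecules at ωB97M-V/def2-TZVP//B3LYP-D3(BJ)/def2-SVP in the gas phase. Enthalpy comes next, with a 20.3 kcal/mol barrier in enthalpy above the separated molecules at ωB97M-V/def2-TZVP//B3LYP-D3(BJ)/def2-SVP in the gas phase. The step then shows a 31.8 kcal/mol barrier in free energy (harmonic, 1 atm) above the separated molecules at ωB97M-V/def2-TZVP//B3LYP-D3(BJ)/def2-SVP in the gas phase. Exchanging the standard state brings a 29.9 kcal/mol barrier in free energy (harmonic, 1 M) above the separated molecules at ωB97M-V/def2-TZVP//B3LYP-D3(BJ)/def2-SVP in the gas phase. Treating the low modes separately yields a 32.2 kcal/mol barrier in free energy (low modes after Grimme, 1 atm) above the separated molecules at ωB97M-V/def2-TZVP//B3LYP-D3(BJ)/def2-SVP in the gas phase. With the standard state exchanged once again, the figure is a 30.3 kcal/mol barrier in free energy (low modes after Grimme, 1 M) above the separated molecules at ωB97M-V/def2-TZVP//B3LYP-D3(BJ)/def2-SVP in the gas phase.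

Now the level of theory, with the geometries left untouched. Keeping the structures of the saddle point and of the minima on both sides as B3LYP-D3(BJ)/def2-SVP gave them, the barrier in electronic energy above the separated molecules in the gas phase is 13.7 kcal/mol at B3LYP-D3(BJ)/def2-SVP, 12.1 kcal/mol at B3LYP-D3(BJ)/6-31G(d), 18.4 kcal/mol at M06-2X/6-311+G(d,p), 19.1 kcal/mol at ωB97X-D/6-311+G(d,p) and 20.0 kcal/mol at ωB97M-V/def2-TZVP. Three comparisons start from the level of the geometry. With the same functional and another basis set, from B3LYP-D3(BJ)/def2-SVP to B3LYP-D3(BJ)/6-31G(d)//B3LYP-D3(BJ)/def2-SVP the barrier, counted from the separated molecules, falls by 1.6 kcal/mol; both barriers are in electronic energy in the gas phase. With another functional as well, from B3LYP-D3(BJ)/def2-SVP to M06-2X/6-311+G(d,p)//B3LYP-D3(BJ)/def2-SVP the barrier, counted from the separated molecules, rises by 4.7 kcal/mol; both barriers are in electronic energy in the gas phase. In the third comparison, from B3LYP-D3(BJ)/def2-SVP to ωB97X-D/6-311+G(d,p)//B3LYP-D3(BJ)/def2-SVP the barrier, counted from the separated molecules, rises by 5.4 kcal/mol; both barriers are in electronic energy in the gas phase.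

Where does the step lead? The geometry's own level gives a reaction energy that comes to -66.4 kcal/mol in electronic energy between the minima at the two ends of the path at B3LYP-D3(BJ)/def2-SVP in the gas phase. The step ends with a reaction energy that comes to -67.3 kcal/mol in electronic energy between the minima at the two ends of the path at ωB97M-V/def2-TZVP//B3LYP-D3(BJ)/def2-SVP in the gas phase.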